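A forecaster shown only the structures could see the atoms, the bonds that change, the level and the medium that were asked for; no number of the calculation was in view. The reaction as drawn is `C[N:1]=[N+:3]=[N-:5].CN(C)C(=O)[CH:9]=[C:7](C)C>>CN(C)C(=O)[C@H:9]1[N:5]=[N:3][N:1](C)[C:7]1(C)C`. As drawn, from left to right, this step is a 1,3-dipolar cycloaddition of an azide to an alkene. Partner A is `C[N:1]=[N+:3]=[N-:5]`, which bears N1, N3 and N5, and partner B is `C[C:7](C)=[CH:9]C(=O)N(C)C`, which bears C7 and C9. In partner A a methyl group sits on N1, N3 is the central nitrogen and N5 is the free terminus. As drawn, N3 bears the formal positive charge and N5 the formal negative charge. In partner B, C7 carries two methyl groups, and C9 carries one hydrogen and the dimethylamide group. Two bonds form, N1-C7 and N5-C9, and they close a five-membered ring made of N1, N3, N5, C9 and C7. C7-C9 drops to a single bond, and N1-N3 drops to a single bond. In the product, C7 is bonded to N1, to C9 and to its two methyl groups.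

The forecaster reasoned that the amide group on C9 made the alkene electron-poor. It expected the filled orbital of the azide to meet the empty orbital of the alkene. The forecaster mistook N5 for the most nucleophilic end of the dipole, which in an azide is the substituted nitrogen, here N1, and it reasoned from that mistake that N5-C9 should be the more advanced bond. The forecaster thought that the methyl groups on C7 and N1 would push the other contact out. The forecaster concluded that N1-C7 would be clearly longer than N5-C9. The forecaster argued that the two methyl groups on C7 would make approach to that carbon harder and would raise the barrier. The amide group should activate the alkene only weakly and should do little to bring the barrier down. The forecaster concluded that the transition state would be central, with both bonds partly formed and the ring partly closed.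

In the calculation, the path runs in one stage. At the transition state the reacting atoms form a ring of five atoms, and the carbonyl group on C9 is s-cis: its oxygen lies on the same side of its bond to C9 as the double bond C7-C9. The optimised transition state has N1-C7 at 2.11 Å at the transition state. The forecast of 2.35 Å for N1-C7 came out 0.24 Å too long. The same structure has N5-C9 at 2.20 Å. The forecast of 2.10 Å for N5-C9 came out 0.10 Å too short, which counts as a hit. The forecast that N1-C7 would be clearly longer than N5-C9 does not hold: N1-C7 is the shorter of the two. The product end of the path has N1-C7 at 1.48 Å at the product end of the path and N5-C9 at 1.50 Å.

Bonding at the transition state comes next, and the charges are IAO charges and the bond orders are of Wiberg's kind, in the IAO basis, at B3LYP-D3(BJ)/def2-SVP. The new contacts carry a bond order of 0.34 for N1-C7 at the transition state and a bond order of 0.34 for N5-C9. The bonds of the two partners stand at a bond order of 1.43 for N1-N3, a bond order of 2.08 for N3-N5 and a bond order of 1.43 for C7-C9. At the transition state, N1-C7 and N5-C9 are about equally far along. N1-C7 has made 36% of its change in bond order at the transition state, and N5-C9 has made 35% of its change in bond order. On average the two forming bonds stand at 35% of their change in bond order. The blind forecast that the transition state would be central does not hold: the saddle point is early.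

Energies remain. Unless the sentence names something else, read every energy as electronic energy at ωB97M-V/def2-TZVP on geometries from B3LYP-D3(BJ)/def2-SVP in the gas phase and every barrier as measured from the complex of the two partners. The step as a whole comes with a reaction energy of -20.8 kcal/mol between the minima at the two ends of the path, in electronic energy at ωB97M-V/def2-TZVP//B3LYP-D3(BJ)/def2-SVP in the gas phase. The calculation gives the climb to the transition state as a barrier that comes to 25.3 kcal/mol above the complex of the two partners, in electronic energy at ωB97M-V/def2-TZVP//B3LYP-D3(BJ)/def2-SVP in the gas phase. The blind forecast of 27.0 kcal/mol for the barrier in electronic energy above the complex of the two partners at ωB97M-V/def2-TZVP//B3LYP-D3(BJ)/def2-SVP in the gas phase came out 1.7 kcal/mol too high, which counts as a hit.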